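`O=C1CC[N+:7](=[CH2:4])[N-:3]1.CCC(=O)/[CH:6]=[CH:9]\C`

The bonds to make and break lie among N3, C4, C6, N7 and C9, and the drawing of the step places them: `O=C1CC[N+:7](=[CH2:4])[N-:3]1.CCC(=O)/[CH:6]=[CH:9]\C>>CCC(=O)[C@@H:6]1[CH2:4][N:7]2CCC(=O)[N:3]2[C@@H:9]1C`. The step drawn here, read from left to right, is a 1,3-dipolar cycloaddition of an azomethine imine to an alkene. The azomethine imine is a five-membered ring of two adjacent nitrogens, two methylene carbons and a carbonyl carbon. N3 carries the formal negative charge and is bonded to the carbonyl carbon. N7 carries the formal positive charge and holds C4, a methylene end outside the ring, by a double bond. The alkene partner is an open-chain ketone with an ethyl group on one side of its carbonyl carbon and C6 on the other. C6 carries one hydrogen besides that propanoyl group, and C9 carries one hydrogen and a methyl group. The propanoyl and methyl groups are drawn cis. On the product side, C4-C6 is a new bond and N3-C9 is a new bond. C4-N7 drops to a single bond, and C6-C9 drops to a single bond. The formal charges on N3 and N7 are gone. The product is a bicycle of two five-membered rings sharing the bond between the two nitrogens. C6 and C9 are drawn there as stereocentres with defined configuration. Electronic energies in the gas phase are used throughout; reaction energies are differences between the separate, relaxed molecules of the two sides; both levels are run on one set of geometries, from B3LYP-D3(BJ)/def2-SVP. This step's reaction energy reads -41.7 kcal/mol at M06-2X/def2-TZVP and -44.7 kcal/mol at ωB97M-V/def2-TZVP, a shift of -3.0 kcal/mol. In this class, with 238 steps counted, the shift has its median at -2.9 kcal/mol; -3.4 kcal/mol to -2.3 kcal/mol holds eight of ten; among those counted, this step lies inside that span. Given a further step of the class, the class's rule gives its reaction energy at ωB97M-V/def2-TZVP as the one at M06-2X/def2-TZVP less 2.9 kcal/mol, give or take 0.6 kcal/mol, as far as that span reaches from the median; the margin is on the shift between the two levels alone, not on how accurate either level is. Applied to this step, the rule turns -41.7 kcal/mol into -44.6 kcal/mol (less 2.9 kcal/mol); the value computed at ωB97M-V/def2-TZVP is -44.7 kcal/mol, a gap of 0.1 kcal/mol, inside the margin.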